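A: Take `Cl[CH2:9][C:5]([CH:4]=[N+:8]=[N-:7])=[O:6]>>[N:7]#[N:8].Cl[CH2:9][CH:4]=[C:5]=[O:6]`. C9-C4 has to form, and C9-C5 and C4-N8 have to break.

B: So one new bond and two lost ones. Which group travels?

A: The chloromethyl group. C9 carries the chlorine and two hydrogens on both sides of the arrow. In `[N-:7]=[N+:8]=[CH:4][C:5](=[O:6])[CH2:9]Cl` it hangs on the carbonyl carbon C5, and in `[O:6]=[C:5]=[CH:4][CH2:9]Cl` it hangs on C4.

B: What does C4 hold at each end?

A: In the reactant C4 has N8, C5 and one hydrogen. In the product it has C9, C5 and that same hydrogen. So C4 trades N8 for C9.

B: And the nitrogen end?

A: As drawn, C4 is joined to N8 by a double bond and N8 to N7 by another, with the formal positive charge on N8 and the negative one on N7. C4-N8 breaks and N8-N7 rises to a triple bond, which leaves `N#N` as a separate molecule.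

B: What becomes of C5, once C9 has gone from it?

A: C5-C4 rises to a double bond. C5 then has two neighbours, C4 and O6, and a double bond to each, so the organic product is a ketene.

B: Is C5-O6 redrawn?

A: It is drawn double on both sides of the arrow. No ring is drawn on either side.

B: All of this in one step, then. How high is its saddle point?

A: No structure was relaxed in a solvent: each number there rests on single points at the gas-phase geometries and is set against the gas phase; energies are electronic, at B3LYP-D3(BJ)/def2-SVP, the barrier counted from the minimum at the reactant end of the path; 0.5 kcal/mol or less counts as about the same. For this step the calculation finds a barrier of 49.0 kcal/mol in the gas phase.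

B: In the conductor-like model acetonitrile lowers the barrier by 2.4 kcal/mol and toluene lowers it by 1.2 kcal/mol.

A: In SMD acetonitrile lowers the barrier by 1.9 kcal/mol and toluene leaves it unchanged to the tenth of a kcal/mol: the second counts as about the same as in the gas phase.

B: The two continuum models part most for toluene: SMD gives a barrier 1.2 kcal/mol higher than the conductor-like model.

A: By charge is meant the IAO charge.

B: The labelled atoms are the carbons C4, C5 and C9, the oxygen O6 and the nitrogens N7 and N8, and at them C9-C4 forms, C9-C5 and C4-N8 break, C5-C4 rises to a double bond and N8-N7 rises to a triple bond.

A: The labelled atoms bear 0.35 e less charge, whatever its sign, at the transition state than at the reactant end of the path.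

B: In every 100 steps computed alike whose labelled atoms bear over 0.10 e less charge, signs aside, at the transition state, acetonitrile in the conductor-like model lowers the barrier in 31, raises it in 32 and leaves it about the same in 37: this step belongs to the 31 with the lower barrier; in SMD acetonitrile lowers this step's barrier. This step's gas-phase barrier is better taken from ωB97M-V/def2-TZVP, which on the same geometries gives 38.0 kcal/mol.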